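I start with what is drawn. In `O=[C:4]=[CH:5]F`, C4 stands between two double bonds: one to its oxygen, one to C5. C5 carries the fluorine and a hydrogen. In `CC(C)(C)[CH:9]=[O:7]`, C9 is the carbonyl carbon, with a hydrogen and a tert-butyl group on it, and O7 is its doubly bonded oxygen. So one reacting carbon bears fluorine and another bears the tert-butyl group.

Now the product. `CC(C)(C)[C@H:9]1[O:7][C:4](=O)[C@H:5]1F` holds a four-membered ring with one oxygen in it. I read off the changes. C5-C9 forms. C4-O7 forms. C5-C4 drops to a single bond, and C9-O7 drops to a single bond.

All of that passes through one saddle point, and I want its barrier. How high is it? In which kind of energy do I quote it? From which starting point do I count?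

I fix the convention now. Barriers are counted from the separated molecules; unless something else is named they are given in electronic energy, in the gas phase, at ωB97M-V/def2-TZVP//B3LYP-D3(BJ)/def2-SVP.

I begin with the bare electronic energy. The calculation gives a barrier in electronic energy above the separated molecules at ωB97M-V/def2-TZVP//B3LYP-D3(BJ)/def2-SVP in the gas phase that comes to 13.1 kcal/mol. I write that down as my base.

Now the vibrations enter. Zero-point energy is the vibrational energy that a molecule keeps even in its lowest vibrational level. With that term included, I have a barrier in electronic energy with zero-point energy above the separated molecules at ωB97M-V/def2-TZVP//B3LYP-D3(BJ)/def2-SVP in the gas phase that comes to 14.8 kcal/mol.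

Enthalpy is the next kind. I note a barrier in enthalpy above the separated molecules at ωB97M-V/def2-TZVP//B3LYP-D3(BJ)/def2-SVP in the gas phase that comes to 14.0 kcal/mol.

Free energy comes next, and I take the harmonic treatment as my starting version. That version is a barrier in free energy (harmonic, 1 atm) above the separated molecules at ωB97M-V/def2-TZVP//B3LYP-D3(BJ)/def2-SVP in the gas phase that comes to 27.6 kcal/mol.

Then I treat the low modes separately. I record a barrier in free energy (low modes after Grimme, 1 atm) above the separated molecules at ωB97M-V/def2-TZVP//B3LYP-D3(BJ)/def2-SVP in the gas phase that comes to 28.0 kcal/mol.

The standard state is the last thing on my list. I take the harmonic version again and get a barrier in free energy (harmonic, 1 M) above the separated molecules at ωB97M-V/def2-TZVP//B3LYP-D3(BJ)/def2-SVP in the gas phase that comes to 25.7 kcal/mol. The low-mode version gives a barrier in free energy (low modes after Grimme, 1 M) above the separated molecules at ωB97M-V/def2-TZVP//B3LYP-D3(BJ)/def2-SVP in the gas phase that comes to 26.1 kcal/mol.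

That closes the kinds of energy. Now I move the zero. I note a barrier in electronic energy above the complex of the two partners at ωB97M-V/def2-TZVP//B3LYP-D3(BJ)/def2-SVP in the gas phase that comes to 18.3 kcal/mol. Its free-energy counterpart is a barrier in free energy (harmonic, 1 atm) above the complex of the two partners at ωB97M-V/def2-TZVP//B3LYP-D3(BJ)/def2-SVP in the gas phase that comes to 23.2 kcal/mol.

How far apart do the two zeros lie? Counted from the complex of the two partners the barrier in electronic energy at B3LYP-D3(BJ)/def2-SVP in the gas phase is 7.0 kcal/mol higher than counted from the separated molecules. Keep basis-set superposition in mind: with a double-zeta basis, partners that sit close use each other's basis functions, so the complex and the saddle point both come out a few kcal/mol too low relative to the separated molecules.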